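`C/[N+:4]([CH2-:8])=[CH:2]\C.c1cc(C[C:7]#[CH:9])co1`

The ring of atoms in which the bonds change has five members: C2, N4 and C8 come from one reactant, C7 and C9 from the other. The reaction as drawn is `C/[N+:4]([CH2-:8])=[CH:2]\C.c1cc(C[C:7]#[CH:9])co1>>C[N:4]1[CH2:8][CH:9]=[C:7](Cc2ccoc2)[C@H:2]1C`. As drawn, from left to right, this step is a 1,3-dipolar cycloaddition of an azomethine ylide to an alkyne.

Reading the left-hand side atom by atom sets out what has to happen. In `C/[N+:4]([CH2-:8])=[CH:2]\C`, N4 bears a formal positive charge and carries a methyl group. It is joined by a double bond to C2, which holds a second methyl group, and by a single bond to C8, a methylene end with a formal negative charge. In `c1cc(C[C:7]#[CH:9])co1`, C7 and C9 are joined by a triple bond. C9 is the terminal carbon and bears a hydrogen, while C7 carries a methylene link to a furan ring, which is drawn alike on both sides of the reaction.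

Two bonds form, C2-C7 and C8-C9, and the product holds a five-membered ring of C2, N4, C8, C9 and C7. C2-N4 is drawn double on the left and single on the right, and C7-C9 is drawn triple on the left and double on the right. In the product, C2 is a stereocentre that keeps its methyl group, and C7 keeps the link to the furan ring.

From here on the discussion needs energies and bond orders. Unless something else is named, an energy here is an electronic energy at B3LYP-D3(BJ)/def2-SVP in the gas phase and a barrier is counted from the complex of the two partners. Bond orders are Wiberg bond orders in the IAO basis.

The pairs to look at are C2 with C7 and C8 with C9, the atoms of the two new bonds. At 1% of the stretch of the path in which the bonds change, the electronic energy at B3LYP-D3(BJ)/def2-SVP in the gas phase is 1.2 kcal/mol above the complex of the two partners, with C2-C7 at 2.83 Å (bond order 0.07), C8-C9 at 2.78 Å (0.08).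

Where along this stretch does the transition state lie? The transition state lies at 20% of the stretch of the path in which the bonds change. How high does it stand? The calculation finds a barrier that comes to 2.2 kcal/mol above the complex of the two partners, in electronic energy at B3LYP-D3(BJ)/def2-SVP in the gas phase. Beside it stands a barrier that comes to 3.1 kcal/mol above the complex of the two partners, in electronic energy at ωB97M-V/def2-TZVP//B3LYP-D3(BJ)/def2-SVP in the gas phase.

How far have the two forming bonds come at that point? At the transition state the two forming bonds stand, on average, at 16% of their change in bond order; under 40% counts as early and over 60% as late, so it is early; the per cent of the stretch measures something else, the place on the way. The path has a single stage.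

The next point again concerns C2-C7 and C8-C9. At 25% of the stretch of the path in which the bonds change, the electronic energy at B3LYP-D3(BJ)/def2-SVP in the gas phase is 2.1 kcal/mol above the complex of the two partners, with C2-C7 at 2.56 Å (bond order 0.20), C8-C9 at 2.46 Å (0.24). The path goes on beyond the point at 25% of that stretch: the energy there is still 80.2 kcal/mol above the minimum at the product end of the path. The step has a reaction energy that comes to -78.1 kcal/mol between the minima at the two ends of the path, in electronic energy at B3LYP-D3(BJ)/def2-SVP in the gas phase.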